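Start with what is drawn in `CO[C:1]1=[N:9][C@H:4](COC(C)=O)[CH2:6]1`: a four-membered ring of three carbons and one nitrogen. C1 carries a methoxy group and is double-bonded to N9, which has no substituent. C4 is a drawn stereocentre: it carries a hydrogen and a side chain, a methylene group that ends in an acetate ester. C6 is a plain methylene group, joined to both C1 and C4.

What has to happen when this ring opens? C6-C4 breaks, and it is the one bond that breaks. C6-C1 rises to a double bond. N9-C4 rises to a double bond. C1-N9 drops to a single bond. Notice that you have just named all four ring bonds, while the substituents keep their places. You are left with an open chain: C1 holds the methoxy group and a methylene end, and C4 has become an imine carbon bearing the side chain.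

Where, then, is the fork? The bonds are the same on both routes. What differs is the arrangement about the double bond between N9 and C4 in the product, and that arrangement gives each route its name. The E-imine path is `CO[C:1]1=[N:9][C@H:4](COC(C)=O)[CH2:6]1>>CO[C:1](/[N:9]=[CH:4]/COC(C)=O)=[CH2:6]`, and the Z-imine path is `CO[C:1]1=[N:9][C@H:4](COC(C)=O)[CH2:6]1>>CO[C:1](/[N:9]=[CH:4]\COC(C)=O)=[CH2:6]`.

Two questions are open. Which path has the lower barrier? And do the two transition states differ in how far C6-C4 has stretched?

Take the E-imine path. The optimised structure has a C6-C4 distance of 2.17 Å at the E-imine transition state. You need a measure of bond change here: bond orders are Wiberg bond orders in the IAO basis, at B3LYP-D3(BJ)/def2-SVP. How far has that breaking bond come on this path? C6-C4 has made 48% of its change in bond order at the E-imine transition state.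

Now put the same questions to the Z-imine path. Here the calculation finds a C6-C4 distance of 2.22 Å at the Z-imine transition state. And the bond change? C6-C4 has made 49% of its change in bond order.

What do these two saddle points come to in energy? Fix the convention before you read any number: the level is ωB97M-V/def2-TZVP//B3LYP-D3(BJ)/def2-SVP in the gas phase and the energies are given in electronic energy, unless something else is named; a barrier is counted from the reactant at its lowest located minimum. With that settled, put the two paths side by side: going from the Z-imine path to the E-imine path lowers the barrier in electronic energy above the reactant at its lowest located minimum at ωB97M-V/def2-TZVP//B3LYP-D3(BJ)/def2-SVP in the gas phase by 4.0 kcal/mol, from 43.3 kcal/mol to 39.3 kcal/mol. For the verdict, the E-imine path is favoured over the Z-imine path, of the paths computed.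

In what do the two transition states differ? Start with the breaking bond. C6-C4 at the E-imine transition state, 2.17 Å, is shorter than that bond at the Z-imine transition state, 2.22 Å. And its bond order? The share of its change in bond order that C6-C4 has made at the Z-imine transition state, 49%, and that at the E-imine transition state, 48%, are about the same. Where do the saddle points stand along their paths? The transition state is central in both paths.

Now turn to the open-chain products themselves. The reaction energy in electronic energy between the separate, relaxed molecules of the two sides at ωB97M-V/def2-TZVP//B3LYP-D3(BJ)/def2-SVP in the gas phase on the Z-imine path, 9.7 kcal/mol, is higher than that on the E-imine path, 5.8 kcal/mol.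

One pair of barriers remains for you to read beside the first pair. The barrier in electronic energy above the reactant at its lowest located minimum at B3LYP-D3(BJ)/def2-SVP in the gas phase on the E-imine path, 35.7 kcal/mol, is lower than that on the Z-imine path, 38.0 kcal/mol.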